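In `[CH:2]#[N+:8][S-:1].c1csc([CH:9]=[O:6])c1>>c1csc([C@H:9]2[S:1][N:8]=[CH:2][O:6]2)c1`, the carbon C2 of `[CH:2]#[N+:8][S-:1]` carries one hydrogen and no other substituent; its neighbour N8 bears the formal positive charge and the terminal atom S1 the formal negative charge. The partner `[O:6]=[CH:9]c1cccs1` is an aldehyde: its carbonyl carbon C9 carries one hydrogen and a thiophene ring, attached through the ring carbon next to the ring sulfur, and O6 is the carbonyl oxygen. As drawn, from left to right, this step is a 1,3-dipolar cycloaddition of a nitrile sulfide to a carbonyl group. The reacting chain of the nitrile sulfide runs C2, N8, S1, with a triple bond between C2 and N8 and a single bond between N8 and S1. Each end of that chain meets one atom of the carbonyl group, and two bonds form. C2-O6 forms between the hydrogen-bearing carbon of the chain and the carbonyl oxygen. S1-C9 forms between the terminal sulfur and the carbonyl carbon. In the same step C2-N8 drops to a double bond and O6-C9 drops to a single bond. The nitrogen-sulfur bond is drawn single on both sides, and the thiophene ring takes no part in the bond changes. New in the product `[CH:2]1=[N:8][S:1][C@H:9](c2cccs2)[O:6]1` is a five-membered ring of C2, O6, C9, S1 and N8, drawn without formal charges. C2 bears its hydrogen, O6 and a double bond to N8, while C9 bears its hydrogen, the thiophene ring, O6 and S1 and is drawn as a stereocentre of one configuration. On geometries from B3LYP-D3(BJ)/def2-SVP throughout: electronic energies in the gas phase, with barriers from the separated molecules. This step's barrier is 9.3 kcal/mol at M06-2X/def2-TZVP and 8.0 kcal/mol at ωB97M-V/def2-TZVP: it moves by -1.3 kcal/mol. Of its class 35 steps are computed alike: for them that move has a median of -1.9 kcal/mol, and eight of ten lie between -2.6 kcal/mol and -1.4 kcal/mol: this step lies over the upper end of that span. A next step of this class computed alike: its barrier at M06-2X/def2-TZVP plus the class's median, give or take 0.7 kcal/mol, is what to expect at ωB97M-V/def2-TZVP: it held in eight of ten or more of these steps. For this step the sum is 7.4 kcal/mol and the barrier at ωB97M-V/def2-TZVP 8.0 kcal/mol: 0.6 kcal/mol apart, within the allowance; the allowance is the longer of the span's two sides, so a step beyond the span's nearer end can still lie within the allowance; taken as it is, the barrier at M06-2X/def2-TZVP misses that at ωB97M-V/def2-TZVP by 1.3 kcal/mol; this step is itself among the 35 steps counted.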